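The forecaster could see the two drawn molecules, the bonds that change, the level and the medium, and it could see no number of the calculation. The step drawn here, read from left to right, is a [2+2] cycloaddition of two ketenes to a cyclobutane-1,3-dione. Partner A is `O=[C:1]=[CH:4]F`, which bears C1 and C4, and partner B is `O=[C:3]=[CH:8]C(F)(F)F`, which bears C3 and C8. A fluorine atom stands on C4 and a trifluoromethyl group on C8, while C1 and C3 are the carbonyl carbons. Two bonds form, C4-C3 and C1-C8, and the drawn product has a ring of four atoms with two carbonyl groups on it.

Which of the two new bonds should lead? The forecaster reasoned that the fluorine atom would push lone-pair density into the cumulated system and make C4 the more nucleophilic terminus. It reasoned that the trifluoromethyl group would withdraw electron density and make C3 a better electrophile than C1. The forecaster concluded that the attack of C4 on C3 should come first and that C1-C8 should trail it. It expected C4-C3 to be partly made at the saddle point and C1-C8 to be still long.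

How high should the climb be, and where on the path should the saddle point stand? The forecaster argued that two cumulated systems would lose their linearity on the way up, which should cost energy. It reasoned that the pairing of fluorine against the trifluoromethyl group would lower the barrier relative to the parent case. The forecaster concluded that one bond partly made, the other hardly begun and ketene backbones only partly bent would put the transition state centrally along the path.

What stands at the top of the path? The calculation locates a structure with a single imaginary frequency of 224i cm-1, and the path has a single stage.

How long are the two new bonds in that structure? The optimised geometry has C4-C3 at 1.67 Å at the transition state, and the forecast of 2.05 Å for C4-C3 was 0.38 Å too long. The other new bond comes in as C1-C8 at 2.71 Å; the forecast of 2.70 Å for C1-C8 was 0.01 Å too short, which counts as a hit. In the closed ring the computed structure has C4-C3 at 1.54 Å at the product end of the path and C1-C8 at 1.56 Å.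

How far have the bonds come at the saddle point? The charges are IAO charges and the bond orders are of Wiberg's kind, in the IAO basis, at B3LYP-D3(BJ)/def2-SVP. The two new bonds carry a C4-C3 bond order of 0.70 at the transition state and a C1-C8 bond order of 0.15, and the old bonds of the partners carry a C4-C1 bond order of 1.12 and a C8-C3 bond order of 1.40. C4-C3 stands at 76% of its change in bond order, while C1-C8 stands at 16% of its change in bond order. The two forming bonds have made 46% of their change in bond order on average. The blind forecast that the transition state would be central holds: the transition state is central.

What does the motion across the saddle point look like? C4-C3 makes up 25% of the stretching of the two forming bonds in the imaginary mode, and C1-C8 makes up 75% of the stretching of the two forming bonds in the imaginary mode.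

Which way does charge move between the partners? Partner A has given up 0.44 e of charge at the transition state, and partner B has taken up 0.44 e of charge at the transition state.

Which frontier pair lies closer? The gap from the HOMO of partner B to the LUMO of partner A at B3LYP-D3(BJ)/def2-SVP, 5.4 eV, is larger than the gap from the HOMO of partner A to the LUMO of partner B at B3LYP-D3(BJ)/def2-SVP, 4.6 eV.

What does it cost to bring the partners into the shape they have at the saddle point? For the energies, the level is ωB97M-V/def2-TZVP//B3LYP-D3(BJ)/def2-SVP in the gas phase and the energies are given in electronic energy, unless something else is named; a barrier is counted from the complex of the two partners. The electronic distortion energy of partner B at B3LYP-D3(BJ)/def2-SVP in the gas phase, 29.2 kcal/mol, is larger than that of partner A, 13.0 kcal/mol. The 13.0 kcal/mol of electronic energy to distort partner A, the 29.2 kcal/mol of electronic energy to distort partner B and the electronic interaction energy of -28.9 kcal/mol between them add up to the barrier of 13.3 kcal/mol in electronic energy above the separated molecules at B3LYP-D3(BJ)/def2-SVP in the gas phase.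

What does a surrounding medium do to the climb? Going from the gas phase to the SMD (solvation model based on density) continuum model of toluene at B3LYP-D3(BJ)/def2-SVP, in electronic energy, lowers the barrier, counted from the separated molecules, by 3.9 kcal/mol. Going from the gas phase to the SMD (solvation model based on density) continuum model of acetonitrile at B3LYP-D3(BJ)/def2-SVP, in electronic energy, lowers the barrier, counted from the separated molecules, by 8.4 kcal/mol.

How far apart do the two ends of the path lie? The step comes with a -30.0 kcal/mol reaction energy in electronic energy between the minima at the two ends of the path at ωB97M-V/def2-TZVP//B3LYP-D3(BJ)/def2-SVP in the gas phase.

How high is the climb from the complex of the partners? The calculation arrives at a barrier of 19.2 kcal/mol in electronic energy above the complex of the two partners at ωB97M-V/def2-TZVP//B3LYP-D3(BJ)/def2-SVP in the gas phase, and the blind forecast of 26.0 kcal/mol for the barrier in electronic energy above the complex of the two partners at ωB97M-V/def2-TZVP//B3LYP-D3(BJ)/def2-SVP in the gas phase was 6.8 kcal/mol too high.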